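What can be read off the drawing before anything else is trusted? The reaction as drawn is `CC/N=C(\S)Nn1c(=O)[c:7](=[O:4])[nH:8]c2ccccc21.C[OH:5]>>CC/N=C(\S)Nn1c(=O)[c:7]([OH:4])[n:8]c2ccccc21.C[OH:5]`. In the substrate, C7 bears O4 as a carbonyl oxygen and is bonded to N8 and to a second carbonyl carbon. N8 bears H8 and is bonded to a carbon of the fused benzene ring. The second carbonyl carbon is bonded to a ring nitrogen, and that nitrogen carries a side chain with a sulfur and an ethyl group. In the methanol, O5 bears H5 and the methyl group. As drawn, the step is a proton shift from a nitrogen to the oxygen of the carbonyl group beside it, with methanol carrying the proton.

On the right of the drawing, the former H5 stands on O4, the former H8 stands on O5, and N8 bears no hydrogen. Two bonds form, O4-H5 and H8-O5; two break, N8-H8 and H5-O5. What has to be known now? The drawing is silent on the transition state, and on C7-N8 and C7-O4 there.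

What is the yardstick for the two bonds that break? They come with N8-H8 measuring 1.02 Å at the path's start and H5-O5 measuring 0.97 Å in the path's first minimum. For the two that form? They come with O4-H5 measuring 0.99 Å at the path's end and H8-O5 measuring 0.97 Å at the path's end.

And at the saddle point, around H8? The optimised structure shows an N8-H8 length of 1.34 Å at the transition state and H8-O5 measuring 1.17 Å at the saddle point. Around H5? The same structure has H5-O5 of length 1.17 Å in the transition state and O4-H5 measuring 1.27 Å at the saddle point.

Are lengths enough? For a second measure, Wiberg bond orders are those of GFN2-xTB. Around H8, the calculation returns N8-H8 with a bond order of 0.35 in the transition structure and H8-O5 with a bond order of 0.51. Around H5, it has H5-O5 with a bond order of 0.48 and O4-H5 with a bond order of 0.35. What of the two bonds at C7? Here the computed values are C7-N8 with a bond order of 1.43 and C7-O4 with a bond order of 1.41.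

Only the energies remain open: how high is the climb, and where does the step end? Behind the geometries and energies stands the neural network potential OrbMol v2. The potential stands in for ωB97M-V/def2-TZVPD. Electronic energies were corrected by a small network taught on similar steps at the potential's target DFT level. Now the energies: values are gas-phase free energy (1 atm, 298 K, low modes treated after Grimme), counted from the two partners' complex. The step requires a barrier of 14.4 kcal/mol. Its balance is a 5.7 kcal/mol reaction energy, between the minima at either end, where the products lie together as one complex. The start is one located arrangement of the partners, in one conformer, which need not be the lowest. Thermal terms come from the uncorrected potential.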